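Start at the reactant end of the path, with the two partners and every bond as drawn. Here is the whole step: `COC(=O)[N-:9]/[N+:1](C)=[N:8]/C.C[C:4]#[C:2]C(F)(F)F>>COC(=O)[N:9]1[N:1](C)[N:8](C)[C:4](C)=[C:2]1C(F)(F)F`.

As drawn, from left to right, this step is a 1,3-dipolar cycloaddition of an azimine to an alkyne.

What do you have on the left? The azimine `COC(=O)[N-:9]/[N+:1](C)=[N:8]/C` is a chain of three nitrogens: N9, N1 and N8. Which atom carries what? N9, at one end, bears the formal negative charge and the methoxycarbonyl group. N1, in the middle, bears the formal positive charge and a methyl group. N8, at the other end, bears a methyl group and is drawn with a double bond to N1. The second partner is the alkyne `C[C:4]#[C:2]C(F)(F)F`, with a triple bond between C4 and C2. C4 bears a methyl group, and C2 bears the trifluoromethyl group.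

Now turn to the right-hand side, `COC(=O)[N:9]1[C:2](C(F)(F)F)=[C:4](C)[N:8](C)[N:1]1C`. Count the ring there: N9, N1, N8, C4 and C2, five atoms. What closes it? Two new bonds: N8-C4 forms, and N9-C2 forms. You can read the pairing straight off the drawing: the carbon with the methyl group joins N8, and the carbon with the trifluoromethyl group joins N9. What else has changed on paper? N8-N1 drops to a single bond, and C4-C2 is drawn as a double bond on the right. On that side no atom carries a formal charge.

Some things stay open. How high is the climb? Where along the path does the transition state lie? And do N8-C4 and N9-C2 change together, or one after the other?

Two conventions come next. Energies are given in electronic energy at B3LYP-D3(BJ)/def2-SVP in the gas phase, unless something else is named, and a barrier is counted from the complex of the two partners. Also, the bond orders are of Wiberg's kind, in the IAO basis and the charges are IAO charges.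

Keep your eye on two distances, the one between N8 and C4 and the one between N9 and C2. At 2% of the stretch of the path in which the bonds change the electronic energy at B3LYP-D3(BJ)/def2-SVP in the gas phase is 10.2 kcal/mol above the complex of the two partners, with N8-C4 at 2.70 Å (bond order 0.05), N9-C2 at 2.59 Å (0.06).

Now go to the top of the climb. Where is it? The transition state lies at 49% of the stretch of the path in which the bonds change. Read the same two distances there.

At 49% of the stretch of the path in which the bonds change the electronic energy at B3LYP-D3(BJ)/def2-SVP in the gas phase is 17.7 kcal/mol above the complex of the two partners, with N8-C4 at 2.17 Å (bond order 0.33), N9-C2 at 2.15 Å (0.30).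

How high is that top? The calculation gives a barrier in electronic energy above the complex of the two partners at B3LYP-D3(BJ)/def2-SVP in the gas phase that comes to 17.7 kcal/mol. Beside it stands a barrier in electronic energy above the complex of the two partners at ωB97M-V/def2-TZVP//B3LYP-D3(BJ)/def2-SVP in the gas phase that comes to 20.9 kcal/mol.

What does that make of the transition state? Judged by how far the bond changes have come, the transition state is early.

Now set the two new bonds side by side. At the transition state, N9-C2 and N8-C4 are about equally far along. Where does each one reach its midpoint? N8-C4 is half changed at 63% of the stretch of the path in which the bonds change. Likewise, N9-C2 is half changed at 65% of that stretch. And how many stages do you count along the way? The path has a single stage.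

Now go to the close of the stretch and read the two distances once more. At 100% of the stretch of the path in which the bonds change the electronic energy at B3LYP-D3(BJ)/def2-SVP in the gas phase is 25.8 kcal/mol below the complex of the two partners, with N8-C4 at 1.47 Å (bond order 1.07), N9-C2 at 1.59 Å (0.92). At 100% of that stretch the path is not yet at its end: the energy there lies 28.5 kcal/mol above the minimum at the product end of the path. The step has a reaction energy in electronic energy between the minima at the two ends of the path at B3LYP-D3(BJ)/def2-SVP in the gas phase that comes to -54.3 kcal/mol.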